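Start with the drawing, and with what sits on the reacting atoms: `O=[CH:4]O.C[N:5](O)[CH3:7]>>[CH4:7].C[N:5](O)[C:4](=O)O`. The steps of one class all share one pattern of changing bonds between the same elements; in this step a carbon-hydrogen bond forms, a carbon-nitrogen bond forms, a carbon-hydrogen bond breaks and a carbon-nitrogen bond breaks; the members are steps that start from two molecules, taken from a public data set and computed anew. In the steps of one class the same bonds change and the same ones share an atom; the members have at most 9 non-hydrogen atoms. What are you looking at? On the left stands formic acid, `O=[CH:4]O`, and its carbon C4 bears the hydrogen H4, a carbonyl oxygen and a hydroxyl group. The other molecule, `C[N:5]([CH3:7])O`, is a hydroxylamine: its nitrogen N5 bears a hydroxyl group, a methyl group with no label, and the methyl carbon C7. Which bonds are lost? In formic acid, C4-H4 breaks, the one bond to hydrogen on C4. In the other molecule, C7-N5 breaks, one of the two carbon-nitrogen bonds at N5. Where do the atoms go? H4 ends up on C7 in the new bond C7-H4, and C4 ends up on N5 in the new bond N5-C4. At the saddle point the reacting atoms C4, H4, C7 and N5 form a ring of four atoms. What comes out? You get methane, `[CH4:7]`, with H4 as the fourth hydrogen on C7, and `C[N:5](O)[C:4](=O)O`, in which N5 now bears C4 with its carbonyl oxygen and hydroxyl group. Both barriers are electronic energies in the gas phase, counted from the separated molecules, on geometries from B3LYP-D3(BJ)/def2-SVP. 85.3 kcal/mol at B3LYP/def2-SVP, 80.5 kcal/mol at B3LYP-D3(BJ)/def2-SVP: this step's barrier moves by -4.8 kcal/mol between the two. Of its class 60 steps are computed alike: for them that move has a median of -6.4 kcal/mol, and eight of ten lie between -8.8 kcal/mol and -4.9 kcal/mol: this step lies over the upper end of that span. Add the class's median to a barrier at B3LYP/def2-SVP: in eight of ten or more of these steps the sum lay within 2.4 kcal/mol of the barrier at B3LYP-D3(BJ)/def2-SVP; on a next step of the class allow for as much. Left as it stands, this step's 85.3 kcal/mol at B3LYP/def2-SVP lies 4.8 kcal/mol from its barrier at B3LYP-D3(BJ)/def2-SVP; adding the median gives 78.9 kcal/mol and leaves 1.6 kcal/mol: within the allowance; that allowance is the span's longer side from the median: a step can lie beyond the end nearer the median and within the allowance. This step belongs to the 60 steps counted.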